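`C/[C:10](O)=[CH:5]/[CH:12]=[C:2](N)N>>C[C@@:10]1(O)[C:2](N)(N)[CH:12]=[CH:5]1` is the first reaction and `C[O:4][C@@H:3]1[C@@H]2CC[C@@H:9]21>>C[O+:4]=[C-:3]C1CC[CH2:9]1` is the second reaction. Each is drawn with labels on the atoms whose bonds change. The two share no molecule.

What goes into the first reaction? `C/[C:10](O)=[CH:5]/[CH:12]=[C:2](N)N` is an open chain of carbon atoms with two double bonds drawn in it. One double bond joins C10 and C5, the other joins C12 and C2, and a single bond from C5 to C12 lies between them. C10 bears a methyl group and a hydroxyl group. C2 bears two amino groups. C5 and C12 carry one hydrogen atom each.

Which bonds change in this chain? The two ends of the chain meet, and C2-C10 forms. It is the one bond that forms here, and none breaks. The three bonds of the chain all change their drawn order. C2-C12 drops to a single bond, C10-C5 drops to a single bond, and C12-C5 rises to a double bond. At the transition state the reacting atoms form a ring of four atoms.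

What is there at the end that was not there at the start? `C[C@@:10]1(O)[C:2](N)(N)[CH:12]=[CH:5]1` is a ring of four carbon atoms with one double bond in it. The carbon with the methyl and hydroxyl groups and the carbon with the two amino groups are now direct neighbours in that ring. Each of them has four single bonds. All substituents are still where they were, and no hydrogen atom has moved.

How high is the barrier of this ring closure, and how does it read in each kind of energy? The level is ωB97M-V/def2-TZVP on geometries from B3LYP-D3(BJ)/def2-SVP in the gas phase throughout; each barrier is counted from the minimum at the reactant end of the path. Zero-point and thermal terms come from the frequencies at B3LYP-D3(BJ)/def2-SVP, at 298.15 K. For the first reaction, in kcal/mol: 59.7 in electronic energy, 57.6 with zero-point energy, 57.3 as an enthalpy, 58.3 as a free energy (harmonic, 1 atm), 58.0 as a free energy (low modes after Grimme, 1 M).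

What goes into the second reaction? `C[O:4][C@@H:3]1[C@@H]2CC[C@@H:9]21` is made of two fused rings, one of three carbon atoms and one of four, which share one bond. C9 is one end of that shared bond. C3 is the ring atom that belongs to the three-membered ring alone. It bears the hydrogen atom H3 and, through O4, a methoxy group.

Which bonds change in this bicycle? C3-C9 breaks, and with it the three-membered ring opens. H3 moves from one carbon atom to the other: C3-H3 breaks and C9-H3 forms. Two bonds break, then, and one forms. O4-C3 rises to a double bond. At the transition state three of the four named atoms form a ring, and a bond that changes lies outside it.

What is there at the end? `C[O+:4]=[C-:3]C1CC[CH2:9]1` keeps the ring of four carbon atoms and has the three-membered ring no longer. C3 now hangs outside the ring, held by its one remaining carbon-carbon bond. It has no hydrogen atom, and it is drawn with a formal negative charge next to a formal positive charge on O4. C9 has become a plain methylene member of the ring.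

How high is this barrier in the same five kinds of energy? The barrier of the second reaction, kind by kind, in kcal/mol: 59.2 (electronic energy), 55.5 (with zero-point energy), 55.6 (enthalpy), 55.3 (free energy, harmonic, 1 atm), 55.3 (free energy, low modes after Grimme, 1 M).

Where are the two alike and where do they part, going by the drawings? Each product holds a ring of four carbon atoms, and each reactant has an oxygen atom on one of the reacting carbons. The one reaction closes a ring and the other opens one. The one has nitrogen in it and is drawn without formal charges on either side; the other has no nitrogen and ends with two formal charges. On the atoms whose bonds form or break, one or more of the bonds that form or break in the second reaction end at a hydrogen atom, in the first reaction none does; both start from one molecule and end as one.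

What does zero-point energy do to each barrier? In the calculation, adding zero-point energy moves the second reaction's barrier by -3.7 kcal/mol and the first reaction's by -2.1 kcal/mol: the second reaction's step is the lower by 1.6 kcal/mol.

And the step that comes behind the enthalpy? Here going from enthalpy to free energy (harmonic, 1 atm) moves the first reaction's barrier by +1.0 kcal/mol and the second reaction's by -0.3 kcal/mol: the first reaction's step is the higher by 1.3 kcal/mol.

How do the two zero-point steps stand among other computed reactions of their own kind? To begin with, the first reaction's zero-point step, -2.1 kcal/mol, lies between the first and the last tenth of the 4,051 computed reactions from one molecule with no hydrogen among the atoms whose bonds form or break: median -1.8 kcal/mol, first and last tenth -3.3 kcal/mol and -0.8 kcal/mol. Beside it, the second reaction's zero-point step, -3.7 kcal/mol, lies between the first and the last tenth of the 2,900 computed reactions from one molecule with a hydrogen among the atoms whose bonds form or break: median -3.7 kcal/mol, first and last tenth -5.5 kcal/mol and -2.6 kcal/mol.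

The standard state is the next thing to ask about. A move of the standard state from 1 atm to 1 M changes neither free-energy barrier: one species goes in and one saddle point comes out in each reaction.

Where does all this leave the two barriers relative to each other? The two barriers, within 1.0 kcal/mol of each other in electronic energy, lie 2.7 kcal/mol apart in free energy (low modes after Grimme, 1 M), the first reaction's the higher.

How often do pairs of this kind show such zero-point steps? As in 81 of 100 pairs of this kind, the reaction with a hydrogen among the atoms whose bonds form or break has the lower zero-point step.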